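Picture a chemist handed a drawing and no computed number at all: the forecaster saw the structures, the bonds that change, the level and the medium, and nothing of what the calculation gave. The drawing is `[CH:6]#[N+:3][CH2-:8].C/[CH:4]=[CH:7]\C>>C[C@@H:4]1[CH:6]=[N:3][CH2:8][C@@H:7]1C`. As drawn, from left to right, this step is a 1,3-dipolar cycloaddition of a nitrile ylide to an alkene. Partner A is `[CH:6]#[N+:3][CH2-:8]`, which bears N3, C6 and C8, and partner B is `C/[CH:4]=[CH:7]\C`, which bears C4 and C7. Two bonds form, C6-C4 and C8-C7, while C4-C7 drops to a single bond and N3-C6 drops to a double bond. The product is a five-membered ring holding one carbon-nitrogen double bond, with a methyl group on each of two neighbouring ring carbons.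

The forecaster reasoned that partner A should have a very high-lying occupied orbital and should react best with electron-poor alkenes. The forecaster judged partner B to be a plain alkene, so the favourable orbital pairing would be weakened. A real barrier above the complex of the two partners should come from that weakened pairing, and the forecaster guessed a figure for it. The forecaster reasoned that the two forming bonds should be of similar length because C4 and C7 would be electronically alike. The forecaster expected C6-C4 to be a little shorter than C8-C7, since the bending of C6 toward the alkene should tighten that contact. The forecaster concluded that a strongly exothermic ring closure should give an early transition state, with the forming bonds still long.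

Now the calculation. The saddle point it locates has a single imaginary frequency of 426i cm-1. The new bonds end up with a C6-C4 distance of 1.52 Å at the product end of the path and a C8-C7 distance of 1.55 Å. At the saddle point the optimised structure has a C6-C4 distance of 2.42 Å at the transition state. The forecast of 2.28 Å for C6-C4 is 0.14 Å shorter than the calculated value and counts as a hit. The other new bond shows a C8-C7 distance of 2.45 Å. The forecast of 2.34 Å for C8-C7 is 0.11 Å shorter than the calculated value and counts as a hit.

How far have the new bonds come? Charges are IAO charges and bond orders are Wiberg bond orders in the IAO basis, at B3LYP-D3(BJ)/def2-SVP. The computed structure carries a bond order of 0.25 for C6-C4 at the transition state and a bond order of 0.25 for C8-C7. In the same structure there are a bond order of 1.64 for C4-C7 and a bond order of 1.45 for N3-C8. The two forming bonds have made 25% of their change in bond order on average. As to the look of the saddle point, the blind forecast that the transition state would be early holds: the transition state is early. Along the path the bonds change in one stage, and along the path C8-C7 and C6-C4 change together.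

The orbitals of the two partners come next: the gap from the HOMO of partner A to the LUMO of partner B at B3LYP-D3(BJ)/def2-SVP, 6.5 eV, is larger than the gap from the HOMO of partner B to the LUMO of partner A at B3LYP-D3(BJ)/def2-SVP, 6.1 eV. Charge moves as well, and partner A has given up 0.06 e of charge at the transition state. On the other side, partner B has taken up 0.06 e of charge at the transition state.

That leaves the energy. What follows is electronic energy at ωB97M-V/def2-TZVP on geometries from B3LYP-D3(BJ)/def2-SVP in the gas phase, with each barrier counted from the complex of the two partners, wherever nothing else is named. Getting the two partners into their transition-state shapes has a price, and the electronic distortion energy of partner A at B3LYP-D3(BJ)/def2-SVP in the gas phase, 12.2 kcal/mol, is larger than that of partner B, 5.9 kcal/mol. The 12.2 kcal/mol of electronic energy to distort partner A, the 5.9 kcal/mol of electronic energy to distort partner B and the electronic interaction energy of -10.4 kcal/mol between them add up to the barrier of 7.7 kcal/mol in electronic energy above the separated molecules at B3LYP-D3(BJ)/def2-SVP in the gas phase. Across the whole step the calculation arrives at a reaction energy of -71.6 kcal/mol at ωB97M-V/def2-TZVP//B3LYP-D3(BJ)/def2-SVP in the gas phase, in electronic energy, between the minima at the two ends of the path. The figure a synthetic chemist wants comes at the end, and the calculation gives a 13.6 kcal/mol barrier at ωB97M-V/def2-TZVP//B3LYP-D3(BJ)/def2-SVP in the gas phase, in electronic energy, above the complex of the two partners. The blind forecast of 10.0 kcal/mol for the barrier in electronic energy above the complex of the two partners at ωB97M-V/def2-TZVP//B3LYP-D3(BJ)/def2-SVP in the gas phase lies 3.6 kcal/mol under the calculated value.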